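`C[N@+:6](c1ccco1)([CH2:4][C:9]#[CH:8])[O-:1]>>C[N:6](c1ccco1)[O:1][CH:8]=[C:9]=[CH2:4]`

`C[N@+:6](c1c(F)c(F)c(F)c(F)c1F)([CH2:4][C:9]#[CH:8])[O-:1]>>C[N:6](c1c(F)c(F)c(F)c(F)c1F)[O:1][CH:8]=[C:9]=[CH2:4]`

Taken from left to right as drawn, each of the two reactions is a [2,3] shift of propargylamine N-oxides to O-allenyl hydroxylamines.

One group separates the two reactions: on N6 the 2-furyl member carries a 2-furyl ring, a five-membered ring with one oxygen atom, bound through the ring carbon next to that oxygen, and the pentafluorophenyl member carries a pentafluorophenyl ring, a six-membered carbon ring with fluorine on each of its five remaining positions. The left-hand side of each reaction is an amine oxide: N6 has a formal positive charge and bears a methyl group, the ring, O1 with a formal negative charge, and a propargyl chain bound through its methylene carbon C4, with C9 and the terminal carbon C8 joined by a triple bond. The right-hand side is a neutral hydroxylamine: N6 and O1 carry no formal charge, and O1 bears an allenyl chain through C8, with C4 as its methylene end. For both members the right-hand side has a new bond, C8-O1, and C4-N6 is gone. C9-C4, a single bond on the left-hand side, rises to a double bond. C8-C9, a triple bond on the left-hand side, is a double bond on the right-hand side. The changed group stands directly on N6 on each side. On the left-hand side, N6 is an end of C4-N6, so the ring stands on an atom whose bond changes. On the right-hand side, N6 is bonded to O1, an end of C8-O1, so the ring stands two bonds from that atom.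

Lower means more negative or less positive, and a lower member is named only where the two differ by more than 1.0 kcal/mol; the same structures, those optimised at B3LYP-D3(BJ)/def2-SVP, are used at both levels; only the level changes; the reaction energies stay electronic and in the gas phase; a reaction energy is, for both members, the difference between the reactant and the product, each at its lowest located minimum, left-hand side subtracted from right-hand side. The reaction energies at B3LYP/def2-SVP are -30.0 kcal/mol (the 2-furyl member) and -33.7 kcal/mol (the pentafluorophenyl member); the two differ by 3.7 kcal/mol, with the pentafluorophenyl member the lower. At B3LYP-D3(BJ)/def2-SVP the reaction energy of the 2-furyl member is -27.4 kcal/mol and that of the pentafluorophenyl member -30.9 kcal/mol: a difference of 3.5 kcal/mol, and the pentafluorophenyl member lies lower. The difference, the pentafluorophenyl member's reaction energy less the 2-furyl member's, is itself a reaction energy: that of a formal exchange, the pentafluorophenyl member's reaction run forwards and the 2-furyl member's run backwards. On going from B3LYP/def2-SVP to B3LYP-D3(BJ)/def2-SVP the reaction energy of the 2-furyl member shifts by +2.6 kcal/mol, the one of the pentafluorophenyl member by +2.8 kcal/mol; with its sign, the difference is -3.7 kcal/mol before and -3.5 kcal/mol after the change, 0.2 kcal/mol apart. For this class the count runs over 46 pairs, which draw on 36 reactions: by size, reaction energies shift by 2.6 kcal/mol in the median and differences change by 0.3 kcal/mol; eight in ten differences change by no more than 0.5 kcal/mol; a lower member can be named at B3LYP/def2-SVP in 27 pairs: at B3LYP-D3(BJ)/def2-SVP the same member is lower in 25, the other in none, and the call is too close in 2; this pair was itself counted for the class. Looking ahead to the next pair of this class, the difference at B3LYP/def2-SVP serves as the estimate at B3LYP-D3(BJ)/def2-SVP, to within 0.5 kcal/mol eight times out of ten; the ranking is kept in 25 of 27 ranked pairs; single reaction energies are shifted at least twice as much, 2.6 kcal/mol against 0.3 kcal/mol in the median; the 0.5 kcal/mol reflects how the differences scatter, not how accurate either level is. In this pair the difference changes by 0.2 kcal/mol, within the rule's 0.5 kcal/mol; and the pentafluorophenyl member keeps the lower reaction energy from B3LYP/def2-SVP to B3LYP-D3(BJ)/def2-SVP.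

How often such an estimate holds was counted on some computed cases of the class; for further cases it may hold less often.

On the same geometries the more reliable ωB97M-V/def2-TZVP gives reaction energies of -20.2 kcal/mol for the 2-furyl member and -24.0 kcal/mol for the pentafluorophenyl member.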